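Which bonds are lost and which are gained in the step `C[Se][C@H]1C[C@@H:5]2[CH:3]=[CH:2][C@H:1]1[N:8]=[N:4]2>>C[Se][C@H]1C[CH:5]=[CH:3][CH:2]=[CH:1]1.[N:4]#[N:8]`?

The step drawn here, read from left to right, is a retro-Diels-Alder loss of dinitrogen from the bicyclic adduct of an azine and an alkene.

C1 and C5, the two carbons that lose nitrogen, each carry one hydrogen. C1 is bonded to C2, to N8 and to the ring carbon bearing the methylselanyl group; C5 is bonded to C3, to N4 and to a methylene carbon, whose other ring neighbour is that same selenium-bearing carbon. The reactant `C[Se][C@H]1C[C@@H:5]2[CH:3]=[CH:2][C@H:1]1[N:8]=[N:4]2` is a bicycle with C1 and C5 as its bridgeheads, spanned by three bridges of two atoms each: the doubly bonded pair N4 and N8, the doubly bonded pair C2 and C3, and the saturated pair made up of the selenium-bearing carbon and the methylene carbon. The product side holds two molecules: `C[Se][C@@H]1[CH:1]=[CH:2][CH:3]=[CH:5]C1`, a six-membered ring with two carbon-carbon double bonds and the methylselanyl group on one of its saturated carbons, and `[N:4]#[N:8]`, dinitrogen. Two bonds break: C5-N4 and N8-C1. N4-N8 rises to a triple bond. C5-C3 rises to a double bond, and C1-C2 rises to a double bond. C2-C3 drops to a single bond. No pair of atoms that is unbonded in the reactant becomes bonded.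

The energies are electronic, in the gas phase; the geometries come from B3LYP-D3(BJ)/def2-SVP and stay the same at both levels; a reaction energy is the difference between the separate, relaxed molecules of the two sides. From M06-2X/def2-TZVP to ωB97M-V/def2-TZVP this step's reaction energy goes from -42.7 kcal/mol to -40.5 kcal/mol: the reaction energy shifts by +2.2 kcal/mol. Within the class, over 538 counted steps, the shift has its median at +2.1 kcal/mol; +1.8 kcal/mol to +2.5 kcal/mol holds eight of ten; among those counted, this step lies inside that span. As to a further step of the class, add 2.1 kcal/mol to the value at M06-2X/def2-TZVP, and the result estimates that step's reaction energy at ωB97M-V/def2-TZVP, with a margin of 0.4 kcal/mol, that span's farthest reach from its median; such a margin covers the move from one level to the other and says nothing of the error left at the second. Applied to this step, the rule turns -42.7 kcal/mol into -40.6 kcal/mol (plus 2.1 kcal/mol); the value computed at ωB97M-V/def2-TZVP is -40.5 kcal/mol; the two values lie 0.1 kcal/mol apart, inside the margin.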